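`FC(F)(F)c1cccc([C@H:9]2[CH:5]=[CH:3][O:2]2)c1>>FC(F)(F)c1cccc(/[CH:9]=[CH:5]/[CH:3]=[O:2])c1`

`C[Si](C)(C)[C@H:9]1[CH:5]=[CH:3][O:2]1>>C[Si](C)(C)/[CH:9]=[CH:5]/[CH:3]=[O:2]`

The two reactions shown share their class: either one, taken from left to right as drawn, is a four-electron ring opening of a 2H-oxete.

Both reactions have the same ring of four atoms on the left, one oxygen and three carbons with one carbon-carbon double bond, and the same kind of open-chain aldehyde on the right, with a carbon-carbon double bond next to the carbonyl. By the labels, the left-hand side has O2 joined to both C3 and C9, a double bond between C3 and C5, and a single bond between C5 and C9. On the right-hand side the ring is gone: O2-C9 breaks, so O2 is bonded to C3 alone. O2-C3 rises to a double bond, the aldehyde carbonyl. C3-C5 drops to a single bond. C5-C9 rises to a double bond, drawn trans.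

The one thing changed between the members is the group on C9, an atom whose bonds change, and it stands there on both sides. In the 3-(trifluoromethyl)phenyl member a benzene ring is bonded to C9 through one ring carbon, and the trifluoromethyl group, meta to that carbon, lies further off. In the trimethylsilyl member a silicon carrying three methyl groups is bonded directly to C9.

Only the level changes; the reaction energies stay electronic and in the gas phase; at neither level is a structure relaxed again: reactants and products stand as optimised at B3LYP-D3(BJ)/def2-SVP; right-hand side less left-hand side, taken between the reactant and the product, each at its lowest located minimum: that is either member's reaction energy; which member has the lower, that is the more negative, reaction energy is said only for differences above 1.0 kcal/mol.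

At M06-2X/def2-TZVP, -28.4 kcal/mol is computed as the reaction energy of the 3-(trifluoromethyl)phenyl member, -27.1 kcal/mol as that of the trimethylsilyl member: the 3-(trifluoromethyl)phenyl member is lower in reaction energy by 1.3 kcal/mol.

Taken at ωB97M-V/def2-TZVP, the reaction energy is -28.0 kcal/mol in the 3-(trifluoromethyl)phenyl member's case and -27.5 kcal/mol in the trimethylsilyl member's: a difference of 0.5 kcal/mol, too close to call.

Run the trimethylsilyl member's reaction forwards and the 3-(trifluoromethyl)phenyl member's backwards, on paper: the energy of that exchange is the trimethylsilyl member's reaction energy less the 3-(trifluoromethyl)phenyl member's.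

From M06-2X/def2-TZVP to ωB97M-V/def2-TZVP, +0.4 kcal/mol is the shift of the 3-(trifluoromethyl)phenyl member's reaction energy and -0.4 kcal/mol that of the trimethylsilyl member's; the difference was +1.3 kcal/mol and becomes +0.5 kcal/mol: a change of 0.8 kcal/mol.

From 264 reactions of this class 368 pairs were formed and counted: a reaction energy shifts by 0.3 kcal/mol in the median, a difference by 0.4 kcal/mol (sizes only); eight in ten differences change by 0.8 kcal/mol at most; ranking is possible at M06-2X/def2-TZVP for 296 pairs: at ωB97M-V/def2-TZVP the ranking comes out the same in 280, opposite in none, too close to call in 16; this pair is part of that count.

For one more pair from the class, the difference at M06-2X/def2-TZVP serves as the estimate at ωB97M-V/def2-TZVP, to within 0.8 kcal/mol eight times out of ten; of the 296 ranked pairs the ranking survives in 280; in this class one reaction energy alone shifts no more than a difference changes: 0.3 kcal/mol against 0.4 kcal/mol in the median; whether either level is right in itself, these counts do not say.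

Carried over unchanged, this pair's difference would be off by 0.8 kcal/mol, within the 0.8 kcal/mol allowed; and a ranking is possible at M06-2X/def2-TZVP (the 3-(trifluoromethyl)phenyl member lower) but not at ωB97M-V/def2-TZVP.

How often such an estimate holds was counted on some computed cases of the class; for further cases it may hold less often.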